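Start with what sits where in the drawing: `N#Cc1cccc([C:5]2=[CH:7][CH2:3][O:4][S@@:1](=O)[CH2:8]2)c1>>N#Cc1cccc([C:5]([CH:7]=[CH2:3])=[CH2:8])c1.O=[S:1]=[O:4]`. The step drawn here, read from left to right, is a retro-hetero-Diels-Alder loss of sulfur dioxide from a sultine to a diene.

The reactant `N#Cc1cccc([C:5]2=[CH:7][CH2:3][O:4][S@@:1](=O)[CH2:8]2)c1` has one six-membered heterocyclic ring, made of C5, C7, C3, O4, S1 and C8. Going round it: S1 has O4 on one side and the methylene carbon C8 on the other, and it also carries a second oxygen, doubly bonded and outside the ring. S1 is a stereocentre as drawn. O4 links S1 to C3, another methylene carbon. C7 bears one hydrogen and is doubly bonded to C5. C5 closes the ring to C8 and carries the aryl group, a benzene ring with a cyano group meta to the attachment point. Note to self: the aryl group, which includes the cyano group, sits on C5 and has no bond on the list of changes.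

Now the bonds. Two bonds break, C8-S1 and C3-O4, so the ring opens at two places and S1 leaves with O4. No bond forms between atoms that were unconnected; the other four changes are changes of order. O4-S1 rises to a double bond. C8-C5 rises to a double bond, and so does C7-C3. C5-C7 drops to a single bond. No hydrogen moves. What is new in the diene `[CH2:3]=[CH:7][C:5](=[CH2:8])c1cccc(C#N)c1` is the pair of carbon-carbon double bonds, with C8 and C3 as methylene ends, and `O=[S:1]=[O:4]` has S1 doubly bonded to O4 and to the other oxygen. At the saddle point the reacting atoms form a ring of six atoms, and the shape is endo.

Both barriers are electronic energies in the gas phase, counted from the reactant at its lowest located minimum, on geometries from B3LYP-D3(BJ)/def2-SVP. From M06-2X/def2-TZVP to ωB97M-V/def2-TZVP this step's barrier goes from 24.0 kcal/mol to 23.3 kcal/mol: by -0.7 kcal/mol. Over 105 steps of the class, computed alike, that change has a median of -0.4 kcal/mol; its middle eight tenths run from -1.0 kcal/mol to +0.3 kcal/mol: this step lies inside that span. The class's median move, -0.4 kcal/mol, is small: what counts on a next step of this class computed alike is the allowance: the barrier at M06-2X/def2-TZVP with the median added came within 0.7 kcal/mol of the barrier at ωB97M-V/def2-TZVP in eight of ten or more of these steps. On this step itself 24.0 kcal/mol with the median added gives 23.6 kcal/mol, 0.3 kcal/mol from the 23.3 kcal/mol at ωB97M-V/def2-TZVP: within that allowance; with nothing added the two barriers lie 0.7 kcal/mol apart; this step is one of the 105 steps counted.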